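Two groups sit next to the reacting atoms in `Clc1ccccc1[C:3]#[N+:5][S-:8].CS[CH:4]=[CH2:1]>>CS[C@H:4]1[C:3](c2ccccc2Cl)=[N:5][S:8][CH2:1]1`: a phenyl ring with chlorine at its ortho position, and a methylsulfanyl group. The step drawn here, read from left to right, is a 1,3-dipolar cycloaddition of a nitrile sulfide to an alkene.

Which molecule carries which group? The nitrile sulfide `Clc1ccccc1[C:3]#[N+:5][S-:8]` has the chain C3, N5, S8. C3 carries the chlorophenyl ring and is triple-bonded to N5, N5 bears the formal positive charge, and S8, at the end of the chain, bears the formal negative charge. The alkene `CS[CH:4]=[CH2:1]` has two carbons joined by the double bond C4-C1. C4 carries one hydrogen and the methylsulfanyl group, attached through its sulfur, and C1 is a methylene end with two hydrogens.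

Which atom of one molecule meets which atom of the other? The carbon end of the nitrile sulfide meets the alkene carbon that carries the methylsulfanyl group: C3-C4 is a new bond. The sulfur end meets the methylene end: S8-C1 is a new bond.

What becomes of the multiple bonds and the charges? C4-C1 drops to a single bond. C3-N5 is a triple bond on the left of the reaction and a double bond on the right. The formal charges on N5 and S8 are absent from the product.

What is new in the product `CS[C@@H:4]1[CH2:1][S:8][N:5]=[C:3]1c1ccccc1Cl`? It holds a five-membered ring of three carbons, one nitrogen and one sulfur. C4 is now a stereocentre, drawn with one configuration, and it bears the methylsulfanyl group and its hydrogen.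

The geometries come from B3LYP-D3(BJ)/def2-SVP; the barriers, electronic energies in the gas phase, count from the separated molecules. At B3LYP-D3(BJ)/def2-SVP this step's barrier is 6.0 kcal/mol, at B3LYP-D3(BJ)/def2-TZVP 9.5 kcal/mol: a move by +3.5 kcal/mol. Of its class 462 steps are computed alike: for them that move has a median of +3.0 kcal/mol, and eight of ten lie between +2.2 kcal/mol and +4.2 kcal/mol: this step lies inside that span. In eight of ten or more of these steps the class's median, added to the barrier at B3LYP-D3(BJ)/def2-SVP, gave the barrier at B3LYP-D3(BJ)/def2-TZVP to within 1.2 kcal/mol: on a next step of the class computed alike allow for that much. On this step itself 6.0 kcal/mol with the median added gives 9.0 kcal/mol, 0.5 kcal/mol from the 9.5 kcal/mol at B3LYP-D3(BJ)/def2-TZVP: within that allowance; taken as it is, the barrier at B3LYP-D3(BJ)/def2-SVP misses that at B3LYP-D3(BJ)/def2-TZVP by 3.5 kcal/mol; this step is one of the 462 steps counted.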